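`[CH2:6]=[S+:9][O-:2].C[C:8]#[C:1]c1ccc(C#N)cc1`

Start with the groups on the reacting atoms. In the sulfine, the methylene carbon C6 is double-bonded to S9, and S9 carries O2, with a formal positive charge on sulfur and a formal negative charge on oxygen. In the alkyne, C8 bears a methyl group and C1 bears a phenyl ring with a cyano group para to the alkyne. The step as drawn is `[CH2:6]=[S+:9][O-:2].C[C:8]#[C:1]c1ccc(C#N)cc1>>C[C:8]1=[C:1](c2ccc(C#N)cc2)[O:2][S:9][CH2:6]1`. As drawn, from left to right, this step is a 1,3-dipolar cycloaddition of a sulfine (a thiocarbonyl oxide) to an alkyne.

Which bonds change? Two new bonds form, C6-C8 and O2-C1. C6-S9 drops to a single bond, and C8-C1 is drawn as a double bond in the product. The drawn product is a five-membered ring holding C6, S9, O2, C1 and C8.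

How hard should the step be, from the structures alone? The forecaster reasoned that an alkyne would be a less reactive partner than an alkene. It thought that bending the alkyne toward the transition state would cost more. The forecaster judged sulfines to be reluctant dipoles. Both points were expected to weigh on the barrier.

And how far downhill should the step run? The forecaster reasoned that exchanging a triple bond for a double bond would pay strongly. It thought that replacing the delocalized pi system of the sulfine with two new bonds would add to that gain. It expected the weak sulfur-oxygen single bond in the product ring to temper the gain. The forecaster concluded that the step would be exothermic.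

What does the climb come to? Barriers are counted from the complex of the two partners; unless something else is named they are given in electronic energy, in the gas phase, at ωB97M-V/def2-TZVP//B3LYP-D3(BJ)/def2-SVP. For the saddle point of this step, the calculation arrives at a barrier in electronic energy above the complex of the two partners at ωB97M-V/def2-TZVP//B3LYP-D3(BJ)/def2-SVP in the gas phase that comes to 27.3 kcal/mol. The blind forecast of 24.0 kcal/mol for the barrier in electronic energy above the complex of the two partners at ωB97M-V/def2-TZVP//B3LYP-D3(BJ)/def2-SVP in the gas phase was 3.3 kcal/mol too low.

Which number is that, among the kinds of energy? Zero-point energy comes first, and with it the step shows a barrier in electronic energy with zero-point energy above the complex of the two partners at ωB97M-V/def2-TZVP//B3LYP-D3(BJ)/def2-SVP in the gas phase that comes to 27.7 kcal/mol. The enthalpy of activation is the difference in enthalpy between the saddle point and the complex: electronic energy with zero-point energy, thermal motion and the pressure-volume term included. The calculation then places a barrier in enthalpy above the complex of the two partners at ωB97M-V/def2-TZVP//B3LYP-D3(BJ)/def2-SVP in the gas phase that comes to 26.6 kcal/mol.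

What does free energy make of it? The harmonic treatment yields a barrier in free energy (harmonic, 1 atm) above the complex of the two partners at ωB97M-V/def2-TZVP//B3LYP-D3(BJ)/def2-SVP in the gas phase that comes to 30.2 kcal/mol. With the low modes handled differently, the step has a barrier in free energy (low modes after Grimme, 1 atm) above the complex of the two partners at ωB97M-V/def2-TZVP//B3LYP-D3(BJ)/def2-SVP in the gas phase that comes to 29.2 kcal/mol. A change of standard state gives a barrier in free energy (low modes after Grimme, 1 M) above the complex of the two partners at ωB97M-V/def2-TZVP//B3LYP-D3(BJ)/def2-SVP in the gas phase that comes to 29.2 kcal/mol.

Where does the step lead? The path ends with a reaction energy of -45.1 kcal/mol in electronic energy between the minima at the two ends of the path at ωB97M-V/def2-TZVP//B3LYP-D3(BJ)/def2-SVP in the gas phase. The calculation also holds a reaction energy of -53.5 kcal/mol in electronic energy between the minima at the two ends of the path at B3LYP-D3(BJ)/def2-SVP in the gas phase. The blind forecast of -35.0 kcal/mol for the reaction energy in electronic energy between the minima at the two ends of the path at ωB97M-V/def2-TZVP//B3LYP-D3(BJ)/def2-SVP in the gas phase was 10.1 kcal/mol too high.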